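Let us take this case slowly, and start with what you can read straight off the drawings. One partner is carbon monoxide, `[C-:7]#[O+:6]`, drawn with a formal negative charge on C7 and a formal positive charge on O6. The other is `C/N=[C:9](/N)[N:4](C)O`. Look at C9 in it. It carries three nitrogen atoms: one is doubly bonded to it and bears a methyl group, one is an amino group, and the remaining one is N4. What sits on N4? A methyl group and a hydroxyl group. The product is `C/N=[C:9](/N)[C:7](=[O:6])[N:4](C)O`, and there C7 stands between C9 and N4, with O6 still attached to C7.

So which bonds have to change? C7-C9 forms. N4-C7 forms. N4-C9 breaks. In the drawings the triple bond between C7 and O6 becomes a carbonyl double bond. You see that C7, C9 and N4 are the three atoms among which all the making and breaking takes place, and at the transition state these three form a ring, while C7-O6 lies outside that ring.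

That leaves questions which the drawings cannot answer. Where on the path does the transition state lie? How high is it? How far has each of the three bonds come at a given point?

Before we read any values, two conventions. In what I say from here on, bond orders are Wiberg bond orders in the IAO basis and charges are IAO charges. And energies are given in electronic energy at B3LYP-D3(BJ)/def2-SVP in the gas phase, unless something else is named, and a barrier is counted from the complex of the two partners.

Now walk along the path from the reactant end. At our opening stop, keep your eye on the three distances within the triangle of C7, C9 and N4, and on the energy. In the calculation, 24% into the stretch of the path in which the bonds change, the electronic energy at B3LYP-D3(BJ)/def2-SVP in the gas phase stands at 34.2 kcal/mol above the complex of the two partners; C7-C9 is 2.27 Å long (bond order 0.06), N4-C7 is 1.80 Å long (0.53), N4-C9 is 1.63 Å long (0.78).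

Is there a resting place somewhere along the way? On this the computed profile is plain: the path has a single stage.

Where, then, is the top? According to the computed path, the transition state comes at 47% of the stretch of the path in which the bonds change. And how does that position read in terms of the bonds themselves? Here judged by how far the bond changes have come, the transition state is central. You may also ask about the old bond and the new carbon-carbon bond at that spot, and at the transition state, N4-C9 is further along than C7-C9.

How high is the top? The path's own summit corresponds to a 53.1 kcal/mol barrier in electronic energy above the complex of the two partners at B3LYP-D3(BJ)/def2-SVP in the gas phase. Single-point energies on the same geometries yield a 61.0 kcal/mol barrier in electronic energy above the complex of the two partners at ωB97M-V/def2-TZVP//B3LYP-D3(BJ)/def2-SVP in the gas phase.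

For each bond you can also ask where its change reaches the midpoint. For the new bond to nitrogen, N4-C7 is half changed at 33% of the stretch of the path in which the bonds change. For the bond that is given up, N4-C9 is half changed at 43% of that stretch. For the new bond to C9, C7-C9 is half changed at 52% of that stretch.

One stop remains, close to the product end. Look at the same three distances again, and at the energy that still remains above the starting complex. At that place, 98% into the stretch of the path in which the bonds change, the electronic energy at B3LYP-D3(BJ)/def2-SVP in the gas phase stands at 6.8 kcal/mol above the complex of the two partners; C7-C9 is 1.53 Å long (bond order 0.90), N4-C7 is 1.38 Å long (1.13), N4-C9 is 2.31 Å long (0.03).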